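As drawn, `C[N-:2][N+:7]#[C:8]C(F)(F)F.FC(F)(F)Oc1ccc([C:6]#[N:3])cc1>>C[n:2]1[n:7][c:8](C(F)(F)F)[n:3][c:6]1-c1ccc(OC(F)(F)F)cc1` has a methyl group on N2 and a trifluoromethyl group on C8 of the one reactant, and a benzene ring on C6 of the other. The step drawn here, read from left to right, is a 1,3-dipolar cycloaddition of a nitrile imine to a cyano group. The nitrile imine `C[N-:2][N+:7]#[C:8]C(F)(F)F` is an open chain of three reacting atoms: N2 bears the formal negative charge, N7 bears the formal positive charge and no substituent, and C8 stands at the other end of the chain, joined to N7 by a triple bond. The second reactant, `[N:3]#[C:6]c1ccc(OC(F)(F)F)cc1`, is a benzene ring with two substituents opposite each other: the cyano group, made up of C6 and N3, and a trifluoromethoxy group bonded through its oxygen. N3 is the terminal atom of the cyano group and carries no substituent. Between the two molecules, two bonds form: C8-N3 joins the carbon end of the chain to the cyano nitrogen, and N2-C6 joins the nitrogen end of the chain to the cyano carbon. C8-N7 and N3-C6, each triple in its reactant, are no longer triple in the product. The formal charges on N2 and N7 are gone in the product, `C[n:2]1[n:7][c:8](C(F)(F)F)[n:3][c:6]1-c1ccc(OC(F)(F)F)cc1`, a neutral five-membered ring of N2, N7, C8, N3 and C6. The zero of every barrier is the separated molecules; the barriers told here are electronic energies, all at B3LYP-D3(BJ)/def2-SVP; the geometries are those optimised in the gas phase, and a solvent model enters by single-point energies on them. This step's barrier stands at 4.2 kcal/mol in the gas phase and at 6.4 kcal/mol in a conductor-like polarizable continuum model of toluene, and the shift is +2.2 kcal/mol. Among the steps counted for the class, 48 in all, the shifts centre on a median of +2.1 kcal/mol, with eight of ten inside +1.2 kcal/mol to +2.6 kcal/mol; this step, itself counted, lies within that span. For a further step that belongs to this class, its barrier in the gas phase plus 2.1 kcal/mol stands for the one in the conductor-like model of toluene; the margin that goes with the estimate is 0.9 kcal/mol (so far does the span reach from its median); the margin speaks of the shift alone and leaves open whether the continuum model is right. On the present step 4.2 kcal/mol plus 2.1 kcal/mol comes out at 6.3 kcal/mol; the calculation in the conductor-like model of toluene gives 6.4 kcal/mol; the two lie 0.1 kcal/mol apart, inside the margin; the barrier in the gas phase, left as it is, lies 2.2 kcal/mol from the value computed in the conductor-like model of toluene.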